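`CC(C)O/[CH:1]=[CH:2]\[CH2:9][O:4][C:6]#[N:3]>>CC(C)O[C@@H:1]([CH:2]=[CH2:9])[N:3]=[C:6]=[O:4]`

`COC(OC)/[CH:1]=[CH:2]\[CH2:9][O:4][C:6]#[N:3]>>COC(OC)[C@@H:1]([CH:2]=[CH2:9])[N:3]=[C:6]=[O:4]`

The two reactions drawn here belong to one class: read from left to right, each is a [3,3]-sigmatropic rearrangement of an allylic cyanate or thiocyanate to an isocyanate or isothiocyanate.

Both reactions share one reacting skeleton: a chain of three carbons, C1, C2 and C9, with a double bond C1-C2 and a methylene end C9 that carries the cyanate oxygen O4, which is joined through C6 to the terminal nitrogen N3. In the isopropoxy member and the dimethoxymethyl member alike, the bond N3-C1 forms and the bond O4-C9 breaks, in the same step. The six atoms C1, C2, C9, O4, C6 and N3 make up the ring of the transition state. C2-C1 drops to a single bond and C9-C2 rises to a double bond. C6-O4 rises to a double bond, and N3-C6, a triple bond in the cyanate, becomes a double bond. The one group that is changed sits directly on C1, an atom that gains a bond: the isopropoxy member has there an isopropoxy group, bound through its oxygen, and the dimethoxymethyl member a carbon bearing two methoxy groups and a hydrogen. Each product is an isocyanate in which C1 bears N3, the changed group, a hydrogen and a vinyl group made of C2 and C9.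

The two barriers have the same kind of zero: the reactant at its lowest located minimum; the energies in both media rest on the geometries optimised in the gas phase; all barriers here are electronic energies from one level, B3LYP-D3(BJ)/def2-SVP; two barriers that lie 1.0 kcal/mol or less apart count as too close to call. In the gas phase one finds a barrier of 9.3 kcal/mol for the isopropoxy member and of 17.0 kcal/mol for the dimethoxymethyl member; the gap is 7.7 kcal/mol, and the lower barrier is the isopropoxy member's. In a conductor-like polarizable continuum model of toluene, the isopropoxy member has a barrier of 7.5 kcal/mol and the dimethoxymethyl member one of 16.3 kcal/mol: the isopropoxy member has the lower barrier, by 8.8 kcal/mol. Going from the gas phase to the conductor-like model of toluene, the barrier of the isopropoxy member moves by -1.8 kcal/mol, that of the dimethoxymethyl member by -0.7 kcal/mol; the gap, the dimethoxymethyl member's barrier less the isopropoxy member's, goes from +7.7 kcal/mol to +8.8 kcal/mol: a move of 1.1 kcal/mol. Across 212 counted pairs of 155 reactions in this class, barriers move by 0.6 kcal/mol in the median, gaps by 0.4 kcal/mol, each taken without its sign; in eight of ten pairs the gap moves by 1.0 kcal/mol at most; the order that is called in the gas phase, in 144 pairs, stands in the conductor-like model of toluene in 140, is turned round in none and is too close to call in 4; this pair is among those counted. As for a further pair of this class, the gap in the conductor-like model of toluene is estimated as the gap in the gas phase, plus or minus 1.0 kcal/mol in eight cases of ten; a barrier by itself moves by 0.6 kcal/mol in the median, more than a gap (0.4 kcal/mol) but less than twice as far; what is counted is what the change of medium does to a pair's gap, not the error of the continuum model. The gap of this pair moves by 1.1 kcal/mol, which lies beyond the 1.0 kcal/mol that covers eight cases of ten; the isopropoxy member has the lower barrier in the gas phase and in the conductor-like model of toluene alike: the order holds.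

How often such an estimate holds was counted on some computed cases of the class; for further cases it may hold less often.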